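`COC(=O)C1=C(C(F)(F)F)[C@H:8]2[N:2]=[N:5][C@:6]1(C)[N:3]=[N:1]2`

What happens to the bonds C6-N3 and N1-C8 in the step `COC(=O)C1=C(C(F)(F)F)[C@H:8]2[N:2]=[N:5][C@:6]1(C)[N:3]=[N:1]2>>COC(=O)c1c(C(F)(F)F)[cH:8][n:2][n:5][c:6]1C.[N:1]#[N:3]`, and what is each molecule on its two sides?

The step drawn here, read from left to right, is a retro-Diels-Alder loss of dinitrogen from the bicyclic adduct of an azine and an alkyne.

C6-N3 and N1-C8 break, and the drawing has no new bond between atoms that are unbonded in the reactant. The reactant `COC(=O)C1=C(C(F)(F)F)[C@H:8]2[N:2]=[N:5][C@:6]1(C)[N:3]=[N:1]2` is a bicycle with two bridgehead carbons, C6 and C8, joined by three bridges of two atoms each: N3-N1, N2-N5 and a carbon-carbon double bond. Any two of these bridges form a six-membered ring with the bridgeheads. N3-N1 and N2-N5 are drawn as double bonds; C6 is singly bonded to N3 and N5, and C8 is singly bonded to N1 and N2. C8 carries a hydrogen and C6 a methyl group. The ring carbon bonded to C8 carries the trifluoromethyl group, and the ring carbon bonded to C6 carries the methyl ester group. C6 and C8 are stereocentres in the reactant.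

The products are dinitrogen `[N:1]#[N:3]`, made up of N1 and N3, and the pyridazine `COC(=O)c1c(C(F)(F)F)[cH:8][n:2][n:5][c:6]1C`. N3-N1, a double bond in the reactant, is a triple bond in dinitrogen. The pyridazine ring has six atoms: C8, N2, N5, C6 and the two carbons bearing the trifluoromethyl and ester groups. Written with alternating bonds, this ring has C8-N2 and C6-N5 as double bonds and N2-N5 as a single bond. Neither C6 nor C8 is a stereocentre in the pyridazine.

By reaction energy is meant the difference between the separate, relaxed molecules of the two sides; the two levels differ in how the energy is computed, not in the structures: the geometries are those of B3LYP-D3(BJ)/def2-SVP; the comparison is of electronic energies in the gas phase. For this step the calculation gives a reaction energy of -61.7 kcal/mol at B3LYP/def2-SVP and of -56.7 kcal/mol at B3LYP-D3(BJ)/def2-SVP; that is a shift of +5.0 kcal/mol. Over 44 counted steps of this class, the shift has a median of +5.1 kcal/mol, eight of ten from +5.0 kcal/mol to +5.3 kcal/mol; this step, one of those counted, lies at the lower end of that span. On a further step of the class, add 5.1 kcal/mol to the value at B3LYP/def2-SVP, and the result estimates that step's reaction energy at B3LYP-D3(BJ)/def2-SVP, with a margin of 0.2 kcal/mol (how far that span reaches from its median); that margin is on the change of level alone. Worked on this step, -61.7 kcal/mol plus 5.1 kcal/mol makes -56.6 kcal/mol; the value computed at B3LYP-D3(BJ)/def2-SVP is -56.7 kcal/mol; the two values lie 0.1 kcal/mol apart, inside the margin.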